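How high is the barrier in the first conformational step of this ring? The molecule is drawn here: `[N:1]1([CH2:4]C=C)[CH2:7][CH2:6][CH:5]([CH2:8][CH2:2]1)[c:3]1noc(COc2ccc(/C=C/C(=O)NO)cc2)n1`. Its saturated ring carries an allyl group on N1 through C4. At the opposite corner, C5 carries C3 of an oxadiazole ring, and that ring leads through a methylene and an ether oxygen to a benzene ring bearing a cinnamoyl hydroxamic acid tail. No bond forms or breaks: this is a piperidine ring leaving its chair. The moving part is the ring itself, read around as C7-C6-C5-C8-C2-N1, with N1 bonded back to C7. In the chair, C3 on C5 is axial and C4 on N1 is equatorial. The origin of the energies and coordinates is OrbMol v2, which is a neural network potential.

The forecaster took the familiar path of a saturated six-membered ring as the baseline: a climb to a crest with several ring torsions almost eclipsed, then a descent into a shallow twist-boat basin. The forecaster judged that nitrogen would trim both energies a little against a plain carbocycle, as it had no axial hydrogen and fewer eclipsing partners, leaving the torsions around N1 cheaper. The start looked like the less favourable chair, with the flat oxadiazole axial on C5 and pressed by gauche contacts with ring carbons and syn-axial contacts with hydrogens on the C2 and C7 sides. That strain, the forecaster reasoned, would raise the starting point and ease as the ring twisted and C3 splayed outward, trimming both barrier and reaction energy, while the flat ring could also rotate to soften its contacts. The allyl group seemed a bystander, roughly equatorial throughout. A small attraction between the nitrogen lone pair and the electron-poor heteroaromatic ring appeared possible once the boat-like form brought N1 and C5 nearer across the ring, whereas the remote tail was expected to matter only if it refolded. On these grounds the forecaster committed to one figure for the barrier and one for the endpoint.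

The calculation then followed the ring from one minimum to the next. From the chair the ring moves to a twist-boat. The scale is gas-phase electronic energy, from the starting form, unless said otherwise. The ring crosses a 9.8 kcal/mol barrier in electronic energy. The path was followed from one starting conformer. For the barrier in electronic energy the guess came to 9.5 kcal/mol, 0.3 kcal/mol too low. The same step carries a barrier of 9.8 kcal/mol in free energy at 298 K, Grimme's treatment of low modes. The step ends 6.1 kcal/mol above its start in electronic energy. On end minus start in electronic energy the forecaster said 4.5 kcal/mol, which is 1.6 kcal/mol too low. The free energy of the step at 298 K comes to 5.5 kcal/mol. The twist-boat sits behind a barrier of 3.7 kcal/mol in electronic energy for the way back. The ring's puckering amplitude goes from 0.55 Å in the chair to 0.59 Å at the top of the barrier and to 0.77 Å in the twist-boat. The potential was built to copy ωB97M-V with def2-TZVPD. The total of the bond angles around N1 moves from about 335° through 331° at the top of the barrier to about 335°. Whether this chair is the lower of the two was not computed. The step ends before the opposite chair, which was not calculated.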